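Start at the reactant end of the path, where no bond has begun to change and the ring is still closed. The reaction as drawn runs `C[C@:7]1(C(F)(F)C(F)(F)F)[CH:2]=[CH:5][CH2:6]1>>C/[C:7](C(F)(F)C(F)(F)F)=[CH:2]/[CH:5]=[CH2:6]`. As drawn, from left to right, this step is an electrocyclic ring opening of a cyclobutene.

Take the reactant as a bench chemist takes any drawing, by walking round it. It has a four-membered ring made of four carbons, with one double bond in the ring. C7 is bonded to C2, C2 is double-bonded to C5, C5 is bonded to C6, and C6 is bonded back to C7. All the substitution sits on one ring carbon. C7 carries no hydrogen: beyond its two ring bonds it bears a methyl group and a pentafluoroethyl group, and so it is a stereocentre as drawn. The carbon of the pentafluoroethyl group attached to C7 carries two fluorines, and the end carbon carries three. C2 and C5, the two alkene carbons, carry one hydrogen each. C6 is a plain methylene with nothing on it but two hydrogens.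

Now the bookkeeping. C7-C6 breaks, and this is the one bond lost from the skeleton. It joins the fully substituted carbon to the methylene. No new link between two separate atoms appears anywhere in the step. The other three changes stay on bonds that already exist. C7-C2 rises to a double bond. C5-C6 rises to a double bond. C2-C5 drops to a single bond.

The product is therefore an open chain of the same four carbons, a conjugated diene. C6 has become a terminal methylene end, joined by its double bond to C5. C5 and C2 each keep their single hydrogen. C7 now sits at the other end of the diene as an alkene carbon, and it is no longer a stereocentre. It still bears the methyl group and the pentafluoroethyl group, and no bond inside either group changes as drawn. No hydrogen moves, and no fluorine moves. The breaking bond has the substituted carbon at one end and the bare methylene at the other.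

Counted from the minimum at the reactant end of the path, the energies are electronic, at B3LYP-D3(BJ)/def2-SVP in the gas phase; how far a bond has come is measured by the share made of its change in Wiberg bond order from end to end of the path. 35.7 kcal/mol up to the saddle point, -3.2 kcal/mol from end to end of the path. At the saddle point C7-C6 measures 2.23 Å (bond order 0.53). At the saddle point the breaking bond has come 49% of its way; its class, 210 steps computed alike, has a median of 45%, with eight of ten from 41% to 49%: this step lies at the upper edge of that span, within a point of its end. Halved at the median of their reaction energies, -9.5 kcal/mol, these steps show a median of 46% at the saddle points of the more downhill half and of 43% in the other half: 3 points apart, the more downhill half the further along, but step by step no tie bears it out (a correlation of +0.08 between reaction energy and progress): in this class the two halves do not part clearly; this step is of the less downhill half. Its class beside two others computed alike, in the order of their median reaction energies; each gives that median and the median of how far the bonds have come at the saddle points: 166 steps of the kind an intramolecular Diels-Alder reaction: -36.3 kcal/mol, 35%; 195 steps of the kind a rearrangement of an isocyanide to a nitrile: -19.3 kcal/mol, 61%; this step's own class, 210 steps: -9.5 kcal/mol, 45%. On a next step of this step's class allow for 4 points to either side of the class's median: eight of ten or more of its steps lie within that.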